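The forecaster could see the two drawn molecules, the list of bonds that change, and the method that was to be used. It could see no energy, no distance and no charge from the calculation. To fix the names: partner A is `[N-:8]=[N+:7]=[CH:2]c1ccc(Cl)cc1`, which bears C2, N7 and N8, and partner B is `COC(=O)[C:3]#[C:6]C(F)(F)F`, which bears C3 and C6. In partner A, C2 carries one hydrogen and the chlorophenyl ring and is joined to N7, which is joined in turn to the end nitrogen N8. In partner B, C3 bears the methyl ester group and C6 bears the trifluoromethyl group, and a triple bond joins these two carbons. In the product `COC(=O)[C:3]1=[C:6](C(F)(F)F)[N:8]=[N:7][C@@H:2]1c1ccc(Cl)cc1` the bond C2-C3 forms and the bond N8-C6 forms, so a five-membered ring closes.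

The forecaster reasoned that C2 would be the nucleophilic end of partner A. It thought that both groups on the alkyne should pull electrons away, and, mistakenly, that the ester group should make C3 the readier carbon to be attacked, though an ester in fact activates the far carbon, here C6. From such a pairing the forecaster expected an easy reaction with a barrier on the low side. It also reasoned that the complex of the two molecules would be held by some attraction, so that a barrier counted from it should be somewhat greater than one counted from free molecules. The forecaster judged that the ring closure should release a great deal of energy, because two sigma bonds would be bought at the price of pi bonds. From that it inferred that the transition state should be early, with both new bonds still long. The forecaster argued that the polarity it had assumed should make the carbon-carbon bond run ahead, and it guessed a tighter C2-C3 contact and a clearly longer N8-C6 contact.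

Now to the optimised saddle point, where the reacting atoms form a ring of five atoms and the structure has a single imaginary frequency of 360i cm-1. For the carbon-carbon contact the geometry shows a C2-C3 distance of 2.27 Å at the transition state. The forecast of 2.22 Å for C2-C3 came out 0.05 Å too short, which counts as a hit. The nitrogen end comes next, with an N8-C6 distance of 2.21 Å. On this second distance, the forecast of 2.55 Å for N8-C6 came out 0.34 Å too long. For scale, the finished ring has a C2-C3 distance of 1.51 Å at the product end of the path and an N8-C6 distance of 1.43 Å.

How far have the bonds come at that point? A word on definitions: the charges are IAO charges and the bond orders are of Wiberg's kind, in the IAO basis, at B3LYP-D3(BJ)/def2-SVP. By that count, the bond order of C2-C3 at the transition state, 0.26, and that of N8-C6, 0.28, are about the same. The guess that the carbon-carbon bond would run ahead, with the tighter contact, did not hold. The triple bond of partner B stands at a bond order of 2.44 for C3-C6 at the transition state. Across the pair, the two forming bonds have made 26% of their change in bond order on average. Regarding the position of the saddle point on the path, the blind forecast that the transition state would be early holds: the transition state is early.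

Electrons move between the molecules as well: partner A has given up 0.20 e of charge at the transition state. On the orbital side, the gap from the HOMO of partner A to the LUMO of partner B at B3LYP-D3(BJ)/def2-SVP, 3.6 eV, is smaller than the gap from the HOMO of partner B to the LUMO of partner A at B3LYP-D3(BJ)/def2-SVP, 6.6 eV.

What remains is the height of the climb. The convention is this: barriers are counted from the complex of the two partners; unless something else is named they are given in electronic energy, in the gas phase, at ωB97M-V/def2-TZVP//B3LYP-D3(BJ)/def2-SVP. The ring closure ends with a reaction energy in electronic energy between the minima at the two ends of the path at ωB97M-V/def2-TZVP//B3LYP-D3(BJ)/def2-SVP in the gas phase that comes to -51.9 kcal/mol. For the climb itself the calculation gives a barrier in electronic energy above the complex of the two partners at ωB97M-V/def2-TZVP//B3LYP-D3(BJ)/def2-SVP in the gas phase that comes to 12.6 kcal/mol. The blind forecast of 15.0 kcal/mol for the barrier in electronic energy above the complex of the two partners at ωB97M-V/def2-TZVP//B3LYP-D3(BJ)/def2-SVP in the gas phase came out 2.4 kcal/mol too high.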